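`C[C:2]1=[CH:10][CH2:4][S:5](=O)(=O)[CH2:7][CH:1]=[C:8]1C`

C4-S5 and C7-S5 are the two bonds that have to break in `C[C:2]1=[CH:10][CH2:4][S:5](=O)(=O)[CH2:7][CH:1]=[C:8]1C>>C/[C:2]([CH:10]=[CH2:4])=[C:8](\C)[CH:1]=[CH2:7].O=[S:5]=O`. As drawn, from left to right, this step is a cheletropic loss of sulfur dioxide from a 2,7-dihydrothiepine 1,1-dioxide to a hexa-1,3,5-triene whose middle double bond is cis along the chain. In the triene that forms, the chain runs cis through the middle double bond, so the two other groups on that bond, one of them a methyl group, stand cis to each other; whether the bond is labelled E or Z depends only on the priority ranks of its groups.

Read the reactant atom by atom. Its ring has seven members: S5, C4, C10, C2, C8, C1 and C7, in that sequence around the ring. S5 carries two oxygen atoms, each drawn with a double bond, and it is joined to the two methylene carbons C4 and C7. C10 and C1 each carry one hydrogen. C2 and C8 each carry a methyl group, and these two ring carbons are joined to each other. As drawn, the ring reads alike from S5 in both directions: C4 pairs with C7, C10 with C1, and C2 with C8.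

On the product side, S5 leaves with both its oxygen atoms and has no carbon neighbour. All six ring carbons stay linked to one another, now as an open chain from C4 through C10, C2, C8 and C1 to C7. C4 and C7 are its two terminal carbons, and the methyl groups remain on C2 and C8.

Throughout, charges are IAO charges and bond orders are Wiberg bond orders in the IAO basis. In the drawing, C10-C2 and C8-C1 each drop to a single bond, while C4-C10, C2-C8 and C1-C7 each rise to a double bond. As for energies, the level is B3LYP-D3(BJ)/def2-SVP in the gas phase and the energies are given in electronic energy, unless something else is named; a barrier is counted from the minimum at the reactant end of the path.

What are the lengths and bond orders of C4-S5 and C7-S5 at a point on the climb, and how high does that point stand? 26% of the way along the stretch of the path in which the bonds change the electronic energy at B3LYP-D3(BJ)/def2-SVP in the gas phase lies 16.7 kcal/mol above the minimum at the reactant end of the path; C4-S5 measures 2.00 Å (bond order 0.59), C7-S5 measures 2.23 Å (0.46).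

The path has a single stage. Where does the transition state lie within the stretch in which C4-S5 and C7-S5 change? The transition state is reached at 50% of the stretch of the path in which the bonds change.

How high is the transition state above the reactant? The calculation gives a barrier in electronic energy above the minimum at the reactant end of the path at B3LYP-D3(BJ)/def2-SVP in the gas phase that comes to 23.0 kcal/mol. Beside it stands a barrier in electronic energy above the minimum at the reactant end of the path at ωB97M-V/def2-TZVP//B3LYP-D3(BJ)/def2-SVP in the gas phase that comes to 40.3 kcal/mol.

Does the transition state count as early or late, judged by the bond orders of C4-S5 and C7-S5? At the transition state the two breaking bonds stand, on average, at 67% of their change in bond order; under 40% counts as early and over 60% as late, so it is late; the per cent of the stretch measures something else, the place on the way.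

Beyond the transition state, the atoms to look at are again S5 and its two carbon neighbours, C4 and C7. What lengths and bond orders do C4-S5 and C7-S5 show at a point on that side of the path? 75% of the way along the stretch of the path in which the bonds change the electronic energy at B3LYP-D3(BJ)/def2-SVP in the gas phase lies 20.7 kcal/mol above the minimum at the reactant end of the path; C4-S5 measures 2.58 Å (bond order 0.13), C7-S5 measures 2.76 Å (0.07). The path goes on beyond the point at 75% of that stretch: the energy there is still 4.3 kcal/mol above the minimum at the product end of the path. The step as a whole comes with a reaction energy of 16.4 kcal/mol in electronic energy between the minima at the two ends of the path at B3LYP-D3(BJ)/def2-SVP in the gas phase. With the geometries unchanged, a better level, ωB97M-V/def2-TZVP, gives this step a reaction energy of +26.2 kcal/mol.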